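In `C[C:6]([CH:8]=[CH2:1])=[CH2:3].N#CCOC(=O)[CH:2]=[CH2:7]>>C[C:6]1=[CH:8][CH2:1][CH2:7][C@@H:2](C(=O)OCC#N)[CH2:3]1`, the bond C1-C7 forms and the bond C3-C2 forms, and no bond breaks. In the same step C1-C8, C6-C3 and C7-C2 each drop to a single bond, and C8-C6 rises to a double bond. One molecule is the diene isoprene, whose four-carbon chain runs C1, C8, C6, C3, with methylene ends at C1 and C3 and a methyl group on the inner carbon C6. The other is the cyanomethyl ester of acrylic acid: its alkene has a methylene end at C7 and carries the ester carbonyl group on C2, and the ester oxygen bears a methylene group with the cyano group on it. At the transition state the reacting atoms form a ring of six atoms, endo and s-cis: the oxygen of the carbonyl group on C2 lies on the same side of its bond to C2 as the double bond C7-C2. The product has a new ring of six carbon atoms, in which the ester-bearing C2 and the methyl-bearing C6 are both bonded to C3.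

We have computed 32 reactions of this reaction's class ourselves and counted them into a card (a summary in numbers, counted over reactions of one class); as drawn, each of them is a Diels-Alder reaction; they all pair itaconic anhydride with a 1-substituted or 2-substituted open-chain diene, or a monosubstituted or 1,1-disubstituted alkene with a 2-substituted one; where a reaction has more than one path, the card counts the one that puts the dienophile's carbonyl group on its double bond endo (under the diene, towards its two inner carbons) and places the carbon that bears it 1,3 to the diene's substituted carbon on the new ring. The setting: electronic energy, ωB97M-V/def2-TZVP//B3LYP-D3(BJ)/def2-SVP, the gas phase; a barrier is measured from the separated molecules. The barriers on the card centre on a median of 17.0 kcal/mol and, for eight of ten, stay between 14.7 kcal/mol and 19.2 kcal/mol. As an estimate for a member left out, the median of the others has a mean absolute error of 1.8 kcal/mol; for 59% of the members it lies within two kcal/mol. The other members' median gives this reaction 17.3 kcal/mol. The barrier that the calculation finds for this reaction is 14.6 kcal/mol. Against the card's middle eight tenths this barrier lies at the span's lower edge, within 0.1 kcal/mol of that end. Estimate and calculation lie 2.7 kcal/mol apart, the estimate too high; on the mean the card errs by 1.8 kcal/mol, so this miss is the larger. The two forming bonds go by length on the card: the shorter of each reaction with the shorter ones, the longer with the longer; at the saddle point, the shorter forming bond (C1-C7 here) measures 2.03 Å to 2.13 Å in eight of ten of the card's reactions, 2.09 Å by the card's estimate and 2.06 Å in the calculation; the longer forming bond (C3-C2 here) measures 2.41 Å to 2.57 Å in eight of ten of the card's reactions, 2.48 Å by the card's estimate and 2.49 Å in the calculation.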